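`C[C@H:1]1[CH:5]=[C:9](C2OCCO2)[O:3]1`

The bond that has to break is O3-C1, and the whole step is this: `C[C@H:1]1[CH:5]=[C:9](C2OCCO2)[O:3]1>>C/[CH:1]=[CH:5]/[C:9](C1OCCO1)=[O:3]`. No new bond forms as drawn. O3-C9 rises to a double bond, C5-C1 rises to a double bond, and C9-C5 drops to a single bond.

On the left stands a four-membered ring with one oxygen in it and one carbon-carbon double bond. C1 bears the methyl group, and C9 bears a second ring, five-membered, with two oxygens. That second ring comes through untouched as drawn. On the right the four-membered ring is gone: an open chain with a ketone at C9 and a trans double bond between C1 and C5.

The step drawn here, read from left to right, is a four-electron ring opening of a 2H-oxete.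

Anyone who plans around this step wants one figure for how hard the ring is to open. How high is the climb? And which climb is meant, given that one saddle point can be quoted as several numbers, all correct? How far apart do those numbers sit, and which way does each correction push?

Start with the plainest number. For everything that comes, the level is ωB97M-V/def2-TZVP//B3LYP-D3(BJ)/def2-SVP in the gas phase and the energies are given in electronic energy, unless something else is named; a barrier is counted from the reactant at its lowest located minimum. Opening the ring has a 25.5 kcal/mol barrier in electronic energy above the reactant at its lowest located minimum at ωB97M-V/def2-TZVP//B3LYP-D3(BJ)/def2-SVP in the gas phase.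

The next correction brings in zero-point energy. With that included, the step has a 23.6 kcal/mol barrier in electronic energy with zero-point energy above the reactant at its lowest located minimum at ωB97M-V/def2-TZVP//B3LYP-D3(BJ)/def2-SVP in the gas phase. Enthalpy is the next kind along the line. Here the step has a 23.8 kcal/mol barrier in enthalpy above the reactant at its lowest located minimum at ωB97M-V/def2-TZVP//B3LYP-D3(BJ)/def2-SVP in the gas phase.

Free energy is the kind a synthetic chemist tends to ask for. The harmonic treatment of the vibrations gives a 22.6 kcal/mol barrier in free energy (harmonic, 1 atm) above the reactant at its lowest located minimum at ωB97M-V/def2-TZVP//B3LYP-D3(BJ)/def2-SVP in the gas phase. Low modes can be handled another way. Treated after Grimme, they give a 23.1 kcal/mol barrier in free energy (low modes after Grimme, 1 atm) above the reactant at its lowest located minimum at ωB97M-V/def2-TZVP//B3LYP-D3(BJ)/def2-SVP in the gas phase.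

For a dissolved substance, the standard state is the reference concentration at which its free energy is quoted. Moving the harmonic free energy to that footing, the step has a 22.6 kcal/mol barrier in free energy (harmonic, 1 M) above the reactant at its lowest located minimum at ωB97M-V/def2-TZVP//B3LYP-D3(BJ)/def2-SVP in the gas phase. The version with low modes after Grimme has a 23.1 kcal/mol barrier in free energy (low modes after Grimme, 1 M) above the reactant at its lowest located minimum at ωB97M-V/def2-TZVP//B3LYP-D3(BJ)/def2-SVP in the gas phase.

Where does the path end? The step shows a reaction energy in electronic energy between the minima at the two ends of the path at B3LYP-D3(BJ)/def2-SVP in the gas phase that comes to -27.4 kcal/mol. It also shows a reaction energy in electronic energy between the minima at the two ends of the path at ωB97M-V/def2-TZVP//B3LYP-D3(BJ)/def2-SVP in the gas phase that comes to -23.7 kcal/mol.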